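Start with the drawn structures, `CO[C:2]1=[CH:6][CH:5]=[CH:1]C1` and `C[CH:7]=[O:9]`. The ring has five atoms: C2, C6, C5, C1 and a methylene that joins C1 back to C2. C2 carries the methoxy group and is double-bonded to C6. C5 is double-bonded to C1, and C1 carries a hydrogen. So the diene ends are C2, with its oxygen substituent, and C1, with none. On the other partner, the carbonyl carbon C7 carries a methyl group and a hydrogen, and O9 is the carbonyl oxygen.

Two bonds form in every path, and the reacting atoms form a ring of six atoms at the transition state. C7-O9, C2-C6 and C5-C1 each drop to a single bond, and C5-C6 rises to a double bond. What differs is which end meets which. In the ortho pairing, C2-C7 and C1-O9 form, giving `CO[C@@:2]12[CH:6]=[CH:5][C@@H:1](C1)[O:9][C@@H:7]2C` by the endo path and `CO[C@:2]12[CH:6]=[CH:5][C@H:1](C1)[O:9][C@@H:7]2C` by the exo path. In the meta pairing, C1-C7 and C2-O9 form, giving `CO[C@]12C=C[C@H](C1)[C@H](C)O2` by the exo path and `CO[C@]12C=C[C@H](C1)[C@@H](C)O2` by the endo path. With labels, the endo ortho reaction is `CO[C:2]1=[CH:6][CH:5]=[CH:1]C1.C[CH:7]=[O:9]>>CO[C@:2]12C[C@H:1]([CH:5]=[CH:6]1)[O:9][C@@H:7]2C`.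

From the structures one would expect the methoxy group to push electron density into the diene. The forecaster reasoned that this density would build up most at the far end, C1. The forecaster thought that C7 would be the electrophilic end and that O9 would be the nucleophilic end. The best match should then be C1 to C7 with O9 to C2, the meta pairing. A carbon holding two oxygens should also be stabilised as the new carbon-oxygen bond forms on C2. The forecaster argued that the ortho pairing would put C7 onto the substituted C2 and send the oxygen to C1 against the polarity. The forecaster expected that both ortho paths would lie above both meta paths. The forecaster reasoned that the endo arrangement would pack the carbonyl fragment compactly against the ring. The forecaster expected that endo would lie below exo in each pair.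

The barriers now. The level is ωB97M-V/def2-TZVP//B3LYP-D3(BJ)/def2-SVP in the gas phase and the energies are given in electronic energy, unless something else is named; a barrier is counted from the separated molecules. The blind forecast that the barriers would rise in the order the endo meta path, the exo meta path, the endo ortho path and the exo ortho path holds: in rising order of the barrier in electronic energy above the separated molecules at ωB97M-V/def2-TZVP//B3LYP-D3(BJ)/def2-SVP in the gas phase: the endo meta path, 15.3 kcal/mol; the exo meta path, 16.6 kcal/mol; the endo ortho path, 24.4 kcal/mol; the exo ortho path, 25.7 kcal/mol.

Meta pair on its own: the barrier in electronic energy above the separated molecules at ωB97M-V/def2-TZVP//B3LYP-D3(BJ)/def2-SVP in the gas phase of the endo meta path lies 1.3 kcal/mol below that of the exo meta path. The endo meta path is favoured over the exo meta path, of the paths computed. Across the pairings, the barrier in electronic energy above the separated molecules at ωB97M-V/def2-TZVP//B3LYP-D3(BJ)/def2-SVP in the gas phase of the endo meta path lies 9.1 kcal/mol below that of the endo ortho path. The four barriers span a range of 10.4 kcal/mol between the lowest and the highest value of the barrier in electronic energy above the separated molecules at ωB97M-V/def2-TZVP//B3LYP-D3(BJ)/def2-SVP in the gas phase in the series.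

On to the transition states, where bond orders are Wiberg bond orders in the IAO basis and charges are IAO charges, at B3LYP-D3(BJ)/def2-SVP. The transition state is central in all four paths. Ortho pair next. C2-C7 stands at 53% of its change in bond order at the transition state of the endo ortho path, and C1-O9 stands at 42% of its change in bond order. C2-C7 stands at 52% of its change in bond order at the transition state of the exo ortho path, and C1-O9 stands at 44% of its change in bond order. In the meta pair the new bonds are C1-C7 and C2-O9. C1-C7 stands at 56% of its change in bond order at the transition state of the exo meta path, and C2-O9 stands at 27% of its change in bond order. C1-C7 stands at 56% of its change in bond order at the transition state of the endo meta path, and C2-O9 stands at 28% of its change in bond order. Comparing the two new bonds within each meta path, at the transition state of the exo meta path, C1-C7 is further along than C2-O9, and at the transition state of the endo meta path, C1-C7 is further along than C2-O9.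

Now the diene ends, C1 and C2. The ortho pair starts with a charge of 0.19 e on C2 at the transition state of the endo ortho path and a charge of 0.00 e on C1. Beside these stand a charge of 0.18 e on C2 at the transition state of the exo ortho path and a charge of 0.00 e on C1. In the meta pair the calculation has a charge of -0.16 e on C1 at the transition state of the exo meta path and a charge of 0.33 e on C2. Its partner path has a charge of -0.16 e on C1 at the transition state of the endo meta path and a charge of 0.33 e on C2.

The carbonyl carbon comes next. In rising order of the charge on C7 at the transition state: the exo ortho path, 0.13 e, and the endo ortho path, 0.14 e, about the same; the endo meta path, 0.17 e, and the exo meta path, 0.17 e, about the same. Does the charge on C7 at the transition state go along with the barrier here?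

Among the four paths, in every pair that differs in both, the lower barrier in electronic energy above the separated molecules at ωB97M-V/def2-TZVP//B3LYP-D3(BJ)/def2-SVP in the gas phase goes with the more positive charge on C7 at the transition state; in two further pairs the barrier differs though that charge does not.

Now the carbonyl oxygen. In rising order of the charge on O9 at the transition state: the exo meta path, -0.54 e, and the endo meta path, -0.53 e, about the same; the endo ortho path, -0.46 e, and the exo ortho path, -0.46 e, about the same. And the charge on O9 beside the barrier?

Among the four paths, in every pair that differs in both, the lower barrier in electronic energy above the separated molecules at ωB97M-V/def2-TZVP//B3LYP-D3(BJ)/def2-SVP in the gas phase goes with the more negative charge on O9 at the transition state; in two further pairs the barrier differs though that charge does not.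

Now the reaction energies. In rising order of the reaction energy in electronic energy between the separate, relaxed molecules of the two sides at ωB97M-V/def2-TZVP//B3LYP-D3(BJ)/def2-SVP in the gas phase: the endo meta path, -13.4 kcal/mol, and the exo meta path, -13.2 kcal/mol, about the same; the endo ortho path, -7.8 kcal/mol, and the exo ortho path, -7.5 kcal/mol, about the same. Does the reaction energy go along with the barrier here?

Among the four paths, in every pair that differs in both, the lower barrier in electronic energy above the separated molecules at ωB97M-V/def2-TZVP//B3LYP-D3(BJ)/def2-SVP in the gas phase goes with the lower reaction energy between the separate, relaxed molecules of the two sides; in two further pairs the barrier differs though the reaction energy does not.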